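Which bonds change in the rearrangement `COc1ccc(/[CH:8]=[CH:2]/[CH2:7][O:1][C:5](C(Cl)(Cl)Cl)=[NH:3])cc1>>COc1ccc([C@@H:8]([CH:2]=[CH2:7])[NH:3][C:5](C(Cl)(Cl)Cl)=[O:1])cc1`, and how high is the barrier of this step?

N3-C8 has to form and O1-C7 has to break. These are the one bond made and the one bond broken. The other four changes are changes of bond order, and they can be read off by walking along the chain that links N3 to C8.

In the reactant a para-methoxyphenyl group stands on C8. C8 is joined by a double bond to C2, C2 is joined to the methylene carbon C7, and C7 carries O1. O1 is joined to C5, which bears the trichloromethyl group and a double bond to N3, and N3 carries one hydrogen. The reactant is therefore a trichloroacetimidate of an allylic alcohol. The atoms N3, C5, O1, C7, C2 and C8 make up an open chain of six atoms, and its two ends are the atoms that become bonded.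

In the product N3 stands on C8, which bears the aryl group, one hydrogen and C2, and which is a stereocentre as drawn. C7 no longer carries O1 and is the methylene end of a terminal vinyl group. O1 is bonded to C5 alone, as the oxygen of an amide, and N3 keeps its hydrogen. Along the chain, C5-O1 rises to a double bond, N3-C5 drops to a single bond, C7-C2 rises to a double bond and C2-C8 drops to a single bond. None of the bonds in the para-methoxyphenyl group or the trichloromethyl group changes.

All six changes belong to the same step. At its transition state the reacting atoms form a ring of six atoms, a chair. The height of the barrier of this step is the next question.

Energies are electronic, at B3LYP-D3(BJ)/def2-SVP; the barrier is counted from the minimum at the reactant end of the path; each number in a solvent rests on single points at the gas-phase geometries and is set against the gas phase; 0.5 kcal/mol or less counts as about the same. The calculation gives this step a barrier of 27.9 kcal/mol in the gas phase. In acetonitrile the conductor-like model lowers the barrier by 3.2 kcal/mol and SMD lowers it by 2.9 kcal/mol. In toluene the conductor-like model lowers the barrier by 1.7 kcal/mol and SMD lowers it by 1.4 kcal/mol. In the conductor-like model the barrier comes out 1.5 kcal/mol lower in acetonitrile than in toluene. Charges are IAO charges. The labelled atoms are, as drawn, the imidate nitrogen N3, the imidate carbon C5, the oxygen O1 and the chain carbons C7, C2 and C8; at them N3-C8 forms, O1-C7 breaks, C5-O1 and C7-C2 rise to double bonds, and N3-C5 and C2-C8 drop to single bonds. At the transition state the labelled atoms bear about as much charge, signs aside, as at the reactant end of the path. Take 100 steps computed alike whose labelled atoms bear about as much charge, signs aside, at the transition state: acetonitrile in the conductor-like model lowers the barrier in 48 of them, leaves it about the same in 35 and raises it in 17; this step is among the 48 with the lower barrier; in SMD acetonitrile lowers this step's barrier.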